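Every atom keeps its bonded partners through the step, and each molecule keeps all of its rings and substituents from start to end. The step, each time, is a turn around the bond from carbon to nitrogen of an N-aryl amide. The two ends differ only in which neighbour of the amide nitrogen stands on the side of the carbonyl oxygen. The energies and structures were taken from the neural network potential OrbMol v2.

The first molecule is `C1(CS(=O)(c2c(C=1O)cccc2)=O)[C:3]([NH:4][c:1]1cc(ccc1)Cl)=[O:2]` (case A). Its carbonyl carbon C3 hangs from an alkene carbon of a sulfone-bearing ring fused to a benzene ring, and the other alkene carbon carries a hydroxyl group. N4 holds H4 and a phenyl ring with a chlorine at the meta position, attached through C1. The side of O2 of case A is held by C1 in the first minimum and by H4 in the second minimum. N4-C1 of case A turns as well on the way. C3-N4 of case A is 1.36 Å in the first minimum, 1.44 Å at the saddle point and 1.37 Å in the second minimum.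

The second molecule is `CN(C/C=C/[C:7](=[O:6])[NH:8][c:9]1c(C)[nH]c(/C=C2/c3cc(F)ccc3NC2=O)c1C)C` (case B). Here N8 sits on C9 of a pyrrole ring, and both ring neighbours of C9 bear a methyl group. The pyrrole is joined through a methine bridge to a fluorinated oxindole, while C7 carries an alkene chain ending in a dimethylaminomethyl group. In the first minimum H8 of case B stands on the side of O6, and in the second minimum C9 does. At the transition state C7-N8 of case B comes to 1.45 Å; it is 1.37 Å in the first minimum and 1.37 Å in the second minimum. OrbMol v2 aims to copy ωB97M-V in def2-TZVPD.

The third molecule is `[NH:15](c1cc(C)cc(C)c1)[C:14](=[O:12])[C:16](=[O:11])[NH:13][c:17]1c2c(nc(c1)C)ccc(OC)c2` (case C). N13 sits on C17 of the pyridine ring of a quinoline, which bears a methyl group on that ring and a methoxy group on its benzene ring. C16 is bonded to a second carbonyl carbon, C14, with O12 on it, and the amide nitrogen beyond C14 holds H15 and a dimethylphenyl ring. C17 and H13 of case C trade places: C17 is on the side of O11 in the first minimum, H13 in the second minimum. A turn about C17-N13 of case C comes with the motion. The group joined through C16-C14 of case C turns as well. C16-N13 of case C reads 1.44 Å in the transition structure, against 1.35 Å in the first minimum and 1.38 Å in the second minimum. H13···O12 of case C goes from 2.1 Å in the first minimum to 3.5 Å at the saddle and to 4.3 Å in the second minimum. The distance H15···O11 of case C reads 2.2 Å at the transition state, against 2.1 Å in the first minimum and 3.5 Å in the second minimum. These molecules differ in more than the groups next to the axis.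

How do the barriers of these amides rank, from the lowest to the highest? Gas-phase electronic energy is meant, counted from the starting minimum. The first path has a barrier of 11.0 kcal/mol for case A. One starting conformer of each molecule was followed. The end minus the start of case A comes to 0.9 kcal/mol, and the two count as level. The second path takes a climb of 17.3 kcal/mol to the saddle point for case B. The end of case B lies at 0.3 kcal/mol against the start, which counts as level. The third path reaches a saddle point 25.2 kcal/mol above the start for case C. The end of case C lies 12.8 kcal/mol above the start. Each molecule has a single computed saddle point here, and others may exist. The ranking asked for can now be stated. From the lowest barrier to the highest the order is case A, case B, case C.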